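The forecaster thought at once of the five-membered ring and its two adjacent carbonyl carbons. The step is drawn as `COc1cccc([C:4]2=[C:3](Cl)[C:6](=O)[C:9](=[O:5])[N:7]2C)c1>>COc1cccc(/[C:4]([C:3](Cl)=[C:6]=O)=[N:7]\C)c1.[C-:9]#[O+:5]`. The step drawn here, read from left to right, is a loss of carbon monoxide from a pyrrole-2,3-dione to an imidoylketene.

What do the structures show? The ring holds N7, C4, C3, C6 and C9. C9 carries O5 and is bonded to N7 and to C6. N7 carries a methyl group, C3 a chlorine and C4 the methoxyphenyl ring. Two bonds break, N7-C9 and C9-C6, and C9 leaves with O5 as carbon monoxide. In the open chain that remains, N7-C4 rises to a double bond, C6-C3 rises to a double bond and C3-C4 drops to a single bond, while in the departing carbon monoxide C9-O5 rises to a triple bond. C6 keeps its oxygen.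

What should the two breaking bonds look like at the saddle point? The forecaster reasoned that C9-C6 would be weak as a link between two carbonyl carbons. The forecaster argued that N7-C9 would resist stretching as an amide bond reinforced by the nitrogen lone pair. It expected C9-C6 to be close to rupture at the saddle point and N7-C9 to be only moderately stretched.

Where should the saddle point stand on the path, and how high? The forecaster concluded that the transition state would be central, with one bond nearly broken and the other partly. The forecaster judged that a reinforced amide bond would cost much to break. The forecaster assumed that only vigorous heating would drive the step.

What does the calculation find at the saddle point? The structure carries a single imaginary frequency of 201i cm-1, and the path runs in one stage. N7-C9 makes up 40% of the stretching of the two breaking bonds in the imaginary mode, and C9-C6 makes up 60% of the stretching of the two breaking bonds in the imaginary mode.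

How long is N7-C9 there? The optimised geometries have an N7-C9 distance of 1.39 Å at the reactant end of the path and an N7-C9 distance of 2.16 Å at the transition state. The forecast of 1.72 Å for N7-C9 was 0.44 Å too short.

And the other ring bond at the leaving carbon? For C9-C6 the geometries have a C9-C6 distance of 1.56 Å at the reactant end of the path and a C9-C6 distance of 2.32 Å at the transition state. The forecast of 2.05 Å for C9-C6 was 0.27 Å too short.

How high is the climb? Barriers are counted from the reactant at its lowest located minimum; unless something else is named they are given in electronic energy, in the gas phase, at ωB97M-V/def2-TZVP//B3LYP-D3(BJ)/def2-SVP. For the two sides of the step, the calculation arrives at a reaction energy in electronic energy between the separate, relaxed molecules of the two sides at ωB97M-V/def2-TZVP//B3LYP-D3(BJ)/def2-SVP in the gas phase that comes to 36.7 kcal/mol. With the saddle point and the minima on both sides kept as optimised at B3LYP-D3(BJ)/def2-SVP, the barrier in electronic energy above the reactant at its lowest located minimum in the gas phase comes to 51.1 kcal/mol at B3LYP-D3(BJ)/def2-SVP, 49.4 kcal/mol at B3LYP/6-31G(d), 48.8 kcal/mol at B3LYP-D3(BJ)/6-31G(d), 46.0 kcal/mol at B3LYP-D3(BJ)/def2-TZVP and 47.8 kcal/mol at ωB97M-V/def2-TZVP. The blind forecast of 33.0 kcal/mol for the barrier in electronic energy above the reactant at its lowest located minimum at ωB97M-V/def2-TZVP//B3LYP-D3(BJ)/def2-SVP in the gas phase was 14.8 kcal/mol too low.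

What does a surrounding continuum do to that climb? Going from the gas phase to the SMD (solvation model based on density) continuum model of acetonitrile at B3LYP-D3(BJ)/def2-SVP, in electronic energy, raises the barrier, counted from the reactant at its lowest located minimum, by 7.1 kcal/mol. Going from the gas phase to the SMD (solvation model based on density) continuum model of toluene at B3LYP-D3(BJ)/def2-SVP, in electronic energy, raises the barrier, counted from the reactant at its lowest located minimum, by 4.7 kcal/mol.

How far have the atoms and bonds come at the transition state? Charges are IAO charges and bond orders are Wiberg bond orders in the IAO basis, at B3LYP-D3(BJ)/def2-SVP. The leaving carbon comes with C9 with a charge of 0.38 e at the reactant end of the path and C9 with a charge of 0.18 e at the transition state. Its two former partners are next. The ring nitrogen appears as N7 with a charge of -0.16 e at the reactant end of the path and N7 with a charge of -0.24 e at the transition state, and the ketone carbon as C6 with a charge of 0.30 e at the reactant end of the path and C6 with a charge of 0.43 e at the transition state.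

The saddle point has an N7-C4 bond order of 1.70, a C6-C3 bond order of 1.50 and a C3-C4 bond order of 1.11 along the chain. The departing fragment shows a C9-O5 bond order of 2.35. The two breaking bonds show an N7-C9 bond order of 0.27 and a C9-C6 bond order of 0.20. On average the two breaking bonds stand at 77% of their change in bond order. The blind forecast that the transition state would be central does not hold: the saddle point is late.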